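Two new bonds have to be made in `CC(=O)/[CH:4]=[S+:9]/[O-:1].FC(F)(F)[C:5]#[CH:8]>>CC(=O)[C@@H:4]1[S:9][O:1][CH:8]=[C:5]1C(F)(F)F`: C4-C5 and O1-C8. C4 is the sulfine carbon that carries the acetyl group, and O1 is the oxygen on sulfur S9. On the alkyne, C5 carries the trifluoromethyl group and C8 carries the hydrogen. No bond has to break outright, but C4-S9 drops to a single bond and the triple bond C5-C8 drops to a double bond. C4, S9, O1, C8 and C5 end up as a five-membered ring as drawn. The step drawn here, read from left to right, is a 1,3-dipolar cycloaddition of a sulfine (a thiocarbonyl oxide) to an alkyne. This sulfine has two forms, and this step starts from the one with the larger group on carbon across from the oxygen; its barrier and reaction energy count from that form alone.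

How high is the climb to the transition state? What happens to that figure as the kind of energy changes? And where does the step end up?

A figure for the climb needs its terms. Here, energies are given in electronic energy at ωB97M-V/def2-TZVP//B3LYP-D3(BJ)/def2-SVP in the gas phase and a barrier is counted from the separated molecules, unless something else is named. On that footing the calculation gives a barrier of 18.4 kcal/mol above the separated molecules, in electronic energy at ωB97M-V/def2-TZVP//B3LYP-D3(BJ)/def2-SVP in the gas phase. What follows is the same saddle point, quoted in one currency after another. The structures stay put throughout, and only the bookkeeping moves.

Next in line, the saddle point stands at a barrier of 19.5 kcal/mol above the separated molecules, in electronic energy with zero-point energy at ωB97M-V/def2-TZVP//B3LYP-D3(BJ)/def2-SVP in the gas phase. Enthalpy is the next entry. The enthalpy of activation is the heat that must be put in at constant pressure to bring the separated molecules to the transition state. For this step the entry is a barrier of 19.0 kcal/mol above the separated molecules, in enthalpy at ωB97M-V/def2-TZVP//B3LYP-D3(BJ)/def2-SVP in the gas phase. Written as a shift, going from electronic energy to enthalpy at B3LYP-D3(BJ)/def2-SVP in the gas phase moves the barrier, counted from the separated molecules, by 0.6 kcal/mol: the two values count as about the same.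

From here on a reader of papers has to take care: the one saddle point now carries four values, from two choices. The harmonic treatment arrives at a barrier of 31.9 kcal/mol above the separated molecules, in free energy (harmonic, 1 atm) at ωB97M-V/def2-TZVP//B3LYP-D3(BJ)/def2-SVP in the gas phase. As a shift, going from electronic energy to free energy (harmonic, 1 atm) at B3LYP-D3(BJ)/def2-SVP in the gas phase raises the barrier, counted from the separated molecules, by 13.5 kcal/mol. Handling the low modes the Grimme way brings a barrier of 32.6 kcal/mol above the separated molecules, in free energy (low modes after Grimme, 1 atm) at ωB97M-V/def2-TZVP//B3LYP-D3(BJ)/def2-SVP in the gas phase. As a shift, going from electronic energy to free energy (low modes after Grimme, 1 atm) at B3LYP-D3(BJ)/def2-SVP in the gas phase raises the barrier, counted from the separated molecules, by 14.2 kcal/mol.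

The standard state is the second switch. With that switch thrown, the harmonic entry is a barrier of 30.0 kcal/mol above the separated molecules, in free energy (harmonic, 1 M) at ωB97M-V/def2-TZVP//B3LYP-D3(BJ)/def2-SVP in the gas phase. Seen as a shift, going from electronic energy to free energy (harmonic, 1 M) at B3LYP-D3(BJ)/def2-SVP in the gas phase raises the barrier, counted from the separated molecules, by 11.6 kcal/mol. With both switches thrown, the saddle point stands at a barrier of 30.7 kcal/mol above the separated molecules, in free energy (low modes after Grimme, 1 M) at ωB97M-V/def2-TZVP//B3LYP-D3(BJ)/def2-SVP in the gas phase. Seen the same way, going from electronic energy to free energy (low modes after Grimme, 1 M) at B3LYP-D3(BJ)/def2-SVP in the gas phase raises the barrier, counted from the separated molecules, by 12.3 kcal/mol.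

When a paper quotes one barrier for a step like this, which of these entries is it? That is the first thing to ask of it.

Now the other end of the path: how far down does the product ring lie?

The step has a reaction energy that comes to -52.8 kcal/mol between the minima at the two ends of the path, in electronic energy at ωB97M-V/def2-TZVP//B3LYP-D3(BJ)/def2-SVP in the gas phase. The same path has a reaction energy that comes to -61.3 kcal/mol between the minima at the two ends of the path, in electronic energy at B3LYP-D3(BJ)/def2-SVP in the gas phase.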